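Look with me at the step on the board: `C/[N+:7]([CH2-:9])=[CH:5]\[C:6](C)=[O:1].COC(=O)OC[C:3]#[CH:2]>>COC(=O)OC[C:3]1=[CH:2][C@@H:5]([C:6](C)=[O:1])[N:7](C)[CH2:9]1`. The forecaster thought of the acetyl group on C5 right away, and it reasoned that this group would draw electron density from that carbon.

The step drawn here, read from left to right, is a 1,3-dipolar cycloaddition of an azomethine ylide to an alkyne. Partner A is `[CH2-:9]/[N+:7](C)=[CH:5]/[C:6](C)=[O:1]`, which bears O1, C5, C6, N7 and C9, and partner B is `[CH:2]#[C:3]COC(=O)OC`, which bears C2 and C3. Two bonds form, C5-C2 and C9-C3. The product carries a five-membered ring.

Which end of the ylide would do what? The forecaster reasoned that the bare methylene C9 should be the nucleophilic end and that C5 should be the electrophilic end, which is probably mistaken: in the usual picture of such an ylide, the enolate-like C5 is the nucleophilic end and the iminium-like C9 the electrophilic one. And the alkyne? The forecaster judged it to be only weakly polarized. It reasoned that the methylene bearing the carbonate would be a mild donor on C3 and that C2 would be slightly the richer alkyne carbon. The forecaster concluded that C9 should pair with the poorer C3 and that C5 should pair with the richer C2. From that pairing it inferred that C9-C3 would be clearly the shorter forming bond at the saddle point. It expected C5-C2 to stay longer, since the substituted C5 would have to give up part of its conjugation.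

How high would the barrier be? The forecaster argued that the acetyl group would stabilize partner A and raise the barrier relative to an unstabilized dipole. It also judged partner B unactivated and the complex loosely bound, and it reasoned toward a figure for the barrier from those two counts. And where would the saddle point lie along the path? The forecaster reasoned that both forming bonds would still be well above bonding distance and that the ring would be far from closed. It concluded that the transition state would be central.

Now you can turn to the calculation, which treats the transition state in which the acetyl carbonyl group is s-cis to the reacting double bond beside it. One convention comes before any energy: energies are given in enthalpy at ωB97M-V/def2-TZVP//B3LYP-D3(BJ)/def2-SVP in the gas phase and a barrier is counted from the complex of the two partners, unless something else is named. The saddle point has a single imaginary frequency of 313i cm-1, and the path runs in one stage.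

What does it cost to bend the two partners into shape? Here the electronic distortion energy of partner A at B3LYP-D3(BJ)/def2-SVP in the gas phase, 7.3 kcal/mol, and that of partner B, 7.7 kcal/mol, are about the same. Set against that cost stands an electronic interaction energy of -15.1 kcal/mol between the two distorted partners at the transition state at B3LYP-D3(BJ)/def2-SVP in the gas phase. The climb comes out as a 9.8 kcal/mol barrier at ωB97M-V/def2-TZVP//B3LYP-D3(BJ)/def2-SVP in the gas phase, in enthalpy, above the complex of the two partners. The blind forecast of 14.0 kcal/mol for the barrier in enthalpy above the complex of the two partners at ωB97M-V/def2-TZVP//B3LYP-D3(BJ)/def2-SVP in the gas phase turned out 4.2 kcal/mol too high. Past the saddle point, the path ends with a -65.6 kcal/mol reaction energy at ωB97M-V/def2-TZVP//B3LYP-D3(BJ)/def2-SVP in the gas phase, in enthalpy, between the minima at the two ends of the path.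

What about the forming bonds themselves? The optimised structure has a C5-C2 distance of 2.44 Å at the transition state. The forecast of 2.45 Å for C5-C2 turned out 0.01 Å too long, which counts as a hit. Turn to the other bond, and you find a C9-C3 distance of 2.37 Å. The forecast of 2.25 Å for C9-C3 turned out 0.12 Å too short, which counts as a hit. Side by side, C9-C3 at the transition state, 2.37 Å, is shorter than C5-C2, 2.44 Å. For scale, the product has a C5-C2 distance of 1.51 Å at the product end of the path and a C9-C3 distance of 1.51 Å.

Which way has charge moved by the saddle point? A definition first: by bond order is meant the Wiberg bond order in the IAO basis, by charge the IAO charge, at B3LYP-D3(BJ)/def2-SVP. In the calculation, partner A has given up 0.12 e of charge at the transition state, and partner B has taken up 0.12 e of charge at the transition state. The frontier orbitals stand beside that: the gap from the HOMO of partner B to the LUMO of partner A at B3LYP-D3(BJ)/def2-SVP, 6.2 eV, is larger than the gap from the HOMO of partner A to the LUMO of partner B at B3LYP-D3(BJ)/def2-SVP, 5.5 eV.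

What does the motion across the saddle point look like? C5-C2 makes up 36% of the stretching of the two forming bonds in the imaginary mode, and C9-C3 makes up 64% of the stretching of the two forming bonds in the imaginary mode.

So how far have the bonds come? You read C5-C2 with a bond order of 0.23 at the transition state and C9-C3 with a bond order of 0.24. Elsewhere in the two partners, the structure has C2-C3 with a bond order of 2.58 and C9-N7 with a bond order of 1.40. The two forming bonds have made 23% of their change in bond order on average, and at the transition state, C9-C3 and C5-C2 are about equally far along. The blind forecast that the transition state would be central does not hold: the saddle point is early.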